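To see which bonds have to be made and broken between the labelled atoms, start from the reaction as drawn: `CC(=O)/[CH:8]=[N+:5](\C)[CH2-:7].FC(F)(F)[CH:1]=[CH2:4]>>CC(=O)[C@@H:8]1[N:5](C)[CH2:7][C@@H:1](C(F)(F)F)[CH2:4]1`. As drawn, from left to right, this step is a 1,3-dipolar cycloaddition of an azomethine ylide to an alkene. Two bonds have to be made: C8-C4 and C7-C1. In the drawing, nothing is cut outright. C4-C1, the double bond of the alkene, drops to a single bond. The carbon-nitrogen double bond of the ylide becomes a single bond as well. C7-N5 is drawn as a single bond on both sides of the arrow.

The ylide is a chain of three atoms: C8, N5 and C7. C8 carries one hydrogen and an acetyl group, and the carbonyl of that group is drawn the same in the product. N5 carries a methyl group and the formal positive charge. C7 is a methylene end with the formal negative charge. The alkene has three carbons: C4 is a bare methylene end, and C1 carries one hydrogen and a trifluoromethyl group. The ends of the ylide each join one end of the alkene: C8 bonds to the methylene end C4, and C7 bonds to C1, the carbon with the trifluoromethyl group.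

The product is neutral and has a new five-membered ring, made up of C8, N5, C7, C1 and C4. In it, C8 bears the acetyl group, C1 the trifluoromethyl group and N5 the methyl group, while C4 links C8 to C1. C8 and C1 are drawn as stereocentres. The transition state of this step has the exo shape, with the carbonyl of the acetyl group s-cis to the C8-N5 double bond of the ylide.

On geometries from B3LYP-D3(BJ)/def2-SVP throughout: electronic energies in the gas phase, with barriers from the complex of the two partners. Counted from the separated molecules this step's barrier at M06-2X/def2-TZVP is negative, -1.0 kcal/mol: the two first bind to a complex 5.6 kcal/mol below them, and the saddle point still lies below where they started; so the barriers here count from that complex. At M06-2X/def2-TZVP this step's barrier is 4.6 kcal/mol, at ωB97M-V/def2-TZVP 4.3 kcal/mol: a move by -0.3 kcal/mol. Among the 308 steps of its class computed alike the median move is -0.3 kcal/mol; between -0.6 kcal/mol and +0.2 kcal/mol lie eight of ten: this step lies inside that span. Between M06-2X/def2-TZVP and ωB97M-V/def2-TZVP the class's median move is small, -0.3 kcal/mol: on a next step of this class computed alike it is the allowance that counts: 0.5 kcal/mol around the barrier at M06-2X/def2-TZVP with the median added, as in eight of ten or more of these steps. For this step too the sum came within the allowance: 4.3 kcal/mol, 0.0 kcal/mol from its barrier at ωB97M-V/def2-TZVP; taken as it is, the barrier at M06-2X/def2-TZVP misses that at ωB97M-V/def2-TZVP by 0.3 kcal/mol; this step is one of the 308 steps counted.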